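What happens when this diazo compound meets bromoethyne, and which atoms take part?

Let us begin with what sits on the reacting atoms, reading everything from the drawing: `COC(=O)[C:7](C#N)=[N+:2]=[N-:4].Br[C:6]#[CH:9]>>COC(=O)[C@@:7]1(C#N)[N:2]=[N:4][CH:9]=[C:6]1Br`.

As drawn, from left to right, this step is a 1,3-dipolar cycloaddition of a diazo compound to an alkyne.

In the diazo compound, C7 is the carbon end of the diazo unit. It bears two groups, a methyl ester group and a cyano group, and it carries no hydrogen. C7 is double-bonded to N2, the middle nitrogen, which has a formal plus charge. N2 is double-bonded to N4, the terminal nitrogen, which has a formal minus charge. The partner, bromoethyne, is a two-carbon molecule with a triple bond between C6 and C9. C6 bears the bromine atom and C9 bears a hydrogen atom.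

Now read across the arrow. Two bonds form: C7-C6 and N4-C9. The carbon end of the diazo unit is thus joined to the bromine-bearing carbon, and the terminal nitrogen to the hydrogen-bearing carbon. C7-N2 drops to a single bond, and C6-C9 drops to a double bond. N2-N4 is drawn as a double bond on both sides of the arrow. The formal charges on N2 and N4 are absent from the product.

New in the product is a five-membered ring. In it, C7 has four single bonds, to the ester group, the cyano group, N2 and C6, and is drawn as a stereocentre. C6 still bears the bromine and C9 the hydrogen.

At the transition state the ester carbonyl group is s-cis to the C7-N2 double bond, and the reacting atoms form a ring of five atoms.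

Counted from the separated molecules; in this class two molecules meet at the saddle point; all at B3LYP-D3(BJ)/def2-SVP in the gas phase, the geometries and harmonic frequencies too. The energy that vibrations keep at absolute zero, the zero-point energy, differs between starting point and saddle point: that difference is added. This reaction's barrier: 16.7 kcal/mol in electronic energy, 17.0 kcal/mol with zero-point energy; the correction is +0.3 kcal/mol. Four in five of 227 counted reactions of the class show a correction from +0.5 kcal/mol to +1.2 kcal/mol, median +0.8 kcal/mol. A margin of 0.4 kcal/mol around the electronic barrier plus 0.8 kcal/mol took in at least four in five of these reactions: keep it for a further reaction. Here: 16.7 kcal/mol plus 0.8 kcal/mol makes 17.5 kcal/mol, against 17.0 kcal/mol computed: 0.5 kcal/mol apart, outside the margin.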